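As drawn in `Fc1cccc(S[C:6]([O:8][CH2:9][CH:1]=[CH2:4])=[S:3])c1>>Fc1cccc(S[C:6](=[O:8])[S:3][CH2:4][CH:1]=[CH2:9])c1`, C6 stands between three heteroatoms: S3 double-bonded to it, O8 singly bonded to it, and a further sulfur that carries a phenyl ring with fluorine meta to that sulfur. O8 bears the allyl group, in which C9 is the methylene on oxygen, C1 the internal methine and C4 the terminal methylene; these three carbons bear hydrogen alone. The reactant is a thiocarbonyl compound, and the product is its carbonyl isomer. The allyl group passes from O8 to S3 by its far end: S3-C4 forms at the terminal methylene, and O8-C9 breaks at the methylene on oxygen. S3, C6, O8, C9, C1 and C4 make up the ring of six atoms in which these changes take place. C6-O8 rises to a double bond and S3-C6 drops to a single bond: in the product, O8 is a carbonyl oxygen and S3 links C6 to C4. C9-C1 rises to a double bond and C1-C4 drops to a single bond, and C9 is now the terminal methylene.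

The numbers of 33 reactions of our own computing, each, as drawn, a [3,3] rearrangement of an O-allylic thiono compound to the S-allylic thiolo compound, drawn as one step, stand together on a card (a summary in numbers, counted over reactions of one class) of this reaction's class; these reactions all start from an O-allyl xanthate whose allyl part bears no group; the card takes, of each reaction, the path that passes through a boat-shaped saddle point. Energies are electronic energies at ωB97M-V/def2-TZVP//B3LYP-D3(BJ)/def2-SVP in the gas phase; a barrier counts from the minimum at the reactant end of the path. 30.0 kcal/mol is the card's median barrier, and 27.8 kcal/mol to 31.2 kcal/mol holds eight of ten of its barriers. As an estimate for a member left out, the median of the others has a mean absolute error of 1.2 kcal/mol; for 85% of the members it lies within two kcal/mol. The other members' median gives this reaction 29.7 kcal/mol. Computed, this reaction's barrier comes to 30.2 kcal/mol. This reaction's barrier falls inside the span of eight of ten of the card's barriers. The estimate stands 0.5 kcal/mol too low, which is smaller than the 1.2 kcal/mol that the card errs by on the mean. At the saddle point, S3-C4 spans 2.58 Å to 2.69 Å over the card's middle eight tenths, is estimated at 2.61 Å and calculated at 2.59 Å; O8-C9 spans 1.90 Å to 1.93 Å over the card's middle eight tenths, is estimated at 1.91 Å and calculated at 1.90 Å.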